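`COC(=O)C[N:1]=[N+:3]=[N-:4].CC(=O)O[CH:6]=[CH2:5]`

To find the bonds that have to be made, N1-C6 and N4-C5, take the reaction as drawn: `COC(=O)C[N:1]=[N+:3]=[N-:4].CC(=O)O[CH:6]=[CH2:5]>>COC(=O)C[N:1]1[N:3]=[N:4][CH2:5][C@@H:6]1OC(C)=O`. As drawn, from left to right, this step is a 1,3-dipolar cycloaddition of an azide to an alkene.

Read the left-hand side with me. In `COC(=O)C[N:1]=[N+:3]=[N-:4]` you have a chain of three nitrogens: N1 carries the methylene group that leads to the methyl ester, N3 stands in the middle with the formal positive charge, and N4 stands at the open end with the formal negative charge. In `CC(=O)O[CH:6]=[CH2:5]` you have two carbons joined by a double bond: C6 carries the oxygen of the acetoxy group, and C5 is the methylene end. The drawing pairs the ends for you: N1 goes to C6, and N4 goes to C5. Each new bond joins an end of the chain to a carbon of the double bond, so a ring closes. Count around the ring of `COC(=O)CN1N=NC[C@@H]1OC(C)=O` and you get five atoms, three nitrogens and two carbons.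

Now the old bonds. Nothing has to break outright in this drawing, yet C6-C5 drops to a single bond, and N1-N3 drops to a single bond as well. C6 keeps its acetoxy group, and N1 keeps its side chain.

You will want two conventions in hand from here on. Here the level is B3LYP-D3(BJ)/def2-SVP in the gas phase, energies are told in electronic energy and a barrier is measured from the complex of the two partners, save where something else is named. Likewise, by bond order is meant the Wiberg bond order in the IAO basis, by charge the IAO charge.

Walk the path with me now. The atoms to watch are N1 and C6 on one side, N4 and C5 on the other. Look at them here: once 27% of the stretch of the path in which the bonds change lies behind, the electronic energy at B3LYP-D3(BJ)/def2-SVP in the gas phase has come to 15.3 kcal/mol above the complex of the two partners; N1-C6 measures 2.32 Å (bond order 0.16), N4-C5 measures 2.29 Å (0.20).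

Where does the transition state lie? The transition state lies at 43% of the stretch of the path in which the bonds change. How high is it, then? The calculation finds a barrier of 17.7 kcal/mol above the complex of the two partners, in electronic energy at B3LYP-D3(BJ)/def2-SVP in the gas phase. Beside it stands a barrier of 21.9 kcal/mol above the complex of the two partners, in electronic energy at ωB97M-V/def2-TZVP//B3LYP-D3(BJ)/def2-SVP in the gas phase. Would you call this transition state early or late? At the transition state the two forming bonds stand, on average, at 35% of their change in bond order; under 40% counts as early and over 60% as late, so it is early; the per cent of the stretch measures something else, the place on the way. The path has a single stage.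

Now look across the top of the barrier, at N1 and C6 and at N4 and C5 again: once 75% of the stretch of the path in which the bonds change lies behind, the electronic energy at B3LYP-D3(BJ)/def2-SVP in the gas phase has come to 3.9 kcal/mol above the complex of the two partners; N1-C6 measures 1.88 Å (bond order 0.67), N4-C5 measures 1.70 Å (0.83). At 75% of that stretch the path is not yet at its end: the energy there lies 29.8 kcal/mol above the minimum at the product end of the path. The calculation closes with a -25.9 kcal/mol reaction energy between the minima at the two ends of the path, in electronic energy at B3LYP-D3(BJ)/def2-SVP in the gas phase.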